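For the step `C[S:7]Cc1ccc(C#N)cc1.C[C:1](=[O:2])[O:9][OH:5]>>C[S@:7](Cc1ccc(C#N)cc1)=[O:5].C[C:1]([OH:2])=[O:9]`, how high is the barrier, how long are the changing bonds at the transition state, and where on the path does that transition state stand?

The forecaster could see the two reactant structures, the products, the bonds that change, the level, the medium and what was asked; it could see no number of the calculation. On the left stands a sulfide whose sulfur, S7, carries a methyl group and a methylene that leads to a benzene ring with a cyano group para to that methylene. The other molecule is a peracid: C1 carries a methyl group, a doubly bonded O2 and a singly bonded O9, and O9 is joined to O5, which carries H5. Four drawn bonds change: S7-O5 forms, H5-O2 forms, O5-H5 breaks and O5-O9 breaks. So S7 ends with O5 on it, and C1 keeps O2 and O9, with the former H5 now on O2.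

As drawn, from left to right, this step is an oxidation of a sulfide or thiophene at sulfur by a peracid.

The barrier is computed for the neutral sulfide and the neutral peracid in the gas phase, so it gives no rate, and this step alone does not show how a sulfide compares with its sulfoxide.

Partner A is `C[S:7]Cc1ccc(C#N)cc1`, which bears S7, and partner B is `C[C:1](=[O:2])[O:9][OH:5]`, which bears C1, O2, H5, O5 and O9.

From these structures the forecaster reasoned that the peroxide bond was weak and that the sulfur was a soft and polarizable nucleophile. It expected the lone pair on S7 to attack O5 along the axis of the peroxide bond. It expected the para cyano group to draw electron density from the ring and to make the sulfur slightly less nucleophilic. The acetyl part of the peracid should make O5 a good electrophile and O2 a good acceptor of the hydrogen. On these points the forecaster judged the height of the barrier. The forecaster reasoned that forming a strong sulfur-oxygen bond while breaking a weak oxygen-oxygen bond would be strongly downhill, so the transition state should come early. It expected O5-O9 to be the stretched bond at that point, since its rupture should define the reaction coordinate. H5 should stay essentially bonded to O5 and only slightly loosened, and its transfer to O2 should be completed after the saddle point.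

Now the energies. Here the level is B3LYP-D3(BJ)/def2-SVP in the gas phase, energies are told in electronic energy and a barrier is measured from the separated molecules, save where something else is named. The frontier orbitals of the two partners come up first. The gap from the HOMO of partner A to the LUMO of partner B at B3LYP-D3(BJ)/def2-SVP, 5.9 eV, and the gap from the HOMO of partner B to the LUMO of partner A at B3LYP-D3(BJ)/def2-SVP, 6.1 eV, are about the same. Then the barrier, taken over the same structures with other methods. One method gives a 16.8 kcal/mol barrier at M06-2X/6-311+G(d,p)//B3LYP-D3(BJ)/def2-SVP in the gas phase, in electronic energy, above the separated molecules. A second yields a 15.6 kcal/mol barrier at ωB97X-D/def2-TZVP//B3LYP-D3(BJ)/def2-SVP in the gas phase, in electronic energy, above the separated molecules. A third comes to a 14.7 kcal/mol barrier at ωB97X-D/def2-SVP//B3LYP-D3(BJ)/def2-SVP in the gas phase, in electronic energy, above the separated molecules. Last stands the method of the geometries, with the saddle point split into its two partners. The 0.9 kcal/mol of electronic energy to distort partner A, the 26.7 kcal/mol of electronic energy to distort partner B and the electronic interaction energy of -24.1 kcal/mol between them add up to the barrier of 3.5 kcal/mol in electronic energy above the separated molecules at B3LYP-D3(BJ)/def2-SVP in the gas phase. The blind forecast of 13.0 kcal/mol for the barrier in electronic energy above the separated molecules at B3LYP-D3(BJ)/def2-SVP in the gas phase turned out 9.5 kcal/mol too high.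

Next the bonds at the saddle point, beginning with the peroxide link. This link opens with O5-O9 measuring 1.43 Å at the reactant end of the path. Next on the path comes O5-O9 measuring 1.84 Å at the transition state. The forecast of 1.85 Å for O5-O9 turned out 0.01 Å too long, which counts as a hit.

On the same oxygen, the bond to hydrogen opens with O5-H5 measuring 0.99 Å at the reactant end of the path. The optimised structure then shows O5-H5 measuring 1.00 Å at the transition state. The forecast of 1.02 Å for O5-H5 turned out 0.02 Å too long, which counts as a hit.

The two forming bonds show S7-O5 measuring 2.14 Å and H5-O2 measuring 1.67 Å. Next come S7-O5 measuring 1.53 Å at the product end of the path and H5-O2 measuring 1.00 Å.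

For the look of the transition state, the bond orders are of Wiberg's kind, in the IAO basis and the charges are IAO charges. The bond order of O5-H5 at the transition state, 0.73, is larger than that of O5-O9, 0.50, and the bond order of S7-O5 at the transition state, 0.45, is larger than that of H5-O2, 0.14. Next the charge on each partner. Partner A has given up 0.44 e of charge at the transition state, and partner B has taken up 0.44 e of charge at the transition state. The path runs in one stage. How far has each bond come? S7-O5 has made 40% of its change in bond order at the transition state, and O5-O9 has made 49% of its change in bond order. H5-O2 has made 10% of its change in bond order, and O5-H5 has made 8% of its change in bond order. On average the four forming and breaking bonds stand at 27% of their change in bond order. The blind forecast that the transition state would be early holds: this is an early transition state.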